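What is the barrier of the step `C(=O)(Nc1c(C)cccc1C)[C@H](N1CCCC1)C[N:2]1CCCC1.[CH3:9][Cl:1]>>C1CCCN1[C@H](C[N+:2]1([CH3:9])CCCC1)C(=O)Nc1c(C)cccc1C.[Cl-:1]`, and how many numbers can carry that name? The bond N2-C9 has to form and the bond C9-Cl1 has to break. The change drawn is a halide displacement at carbon by a tertiary amine. In the substrate N2 is the nitrogen of a five-membered ring with three bonds to carbon; in the product it has four such bonds and a formal positive charge. C9 is the methyl carbon of the chloromethane, and in the product Cl1 is chloride. The other five-membered ring, the amide group and the dimethylphenyl ring keep all their bonds.

Three questions are open. How high is the saddle point? Does that height change with the kind of energy? From where is it counted?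

Gas-phase electronic energy is meant, measured from the separated molecules, unless said otherwise. The neural network potential OrbMol v2 provided the energies and geometries. The calculation finds for the saddle point a barrier of 22.2 kcal/mol in electronic energy above the separated molecules. The path began from one initial conformer.

What does the kind of energy do to this number? The barrier measured from the separate molecules climbs by 14.2 kcal/mol when free energy (low modes after Grimme, at 298 K and 1 atm) is used instead of electronic energy. The treatment of low modes after Grimme gives each vibration an entropy between that of a harmonic oscillator and that of a free rotor, closer to the rotor the softer the vibration, while zero-point energy and enthalpy stay harmonic. The same saddle point then has a barrier of 36.4 kcal/mol in free energy above the isolated molecules.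

Now the zero of the count. The substrate and the chloromethane offer two of them. Back in electronic energy, the saddle point has a barrier of 30.0 kcal/mol in electronic energy above the two partners' complex. The electronic barrier is 7.8 kcal/mol higher from the partners' complex than from the isolated molecules. In free energy, the saddle point has a barrier of 31.7 kcal/mol in free energy above the complex of both partners. The potential imitates ωB97M-V with def2-TZVPD.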